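`CN(C)C(=O)c1ccc[c:6]([N+:1]#[C-:4])c1`

The bond C6-C4 has to be made and the bond C6-N1 has to be broken in `CN(C)C(=O)c1ccc[c:6]([N+:1]#[C-:4])c1>>CN(C)C(=O)c1ccc[c:6]([C:4]#[N:1])c1`. On the left, the ring carbon C6 carries N1, N1 carries C4, and C4 is the terminal atom; the drawing gives N1 a positive and C4 a negative formal charge. On the right, C6 carries C4, C4 carries N1, N1 is the terminal atom, and neither atom bears a formal charge. A triple bond joins C4 and N1 on both sides, and the dimethylamide group stays attached to the six-membered ring. What changes is which end of the two-atom unit is attached to C6. As drawn, from left to right, this step is a rearrangement of an isocyanide to a nitrile.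

On which structures do the energies rest? The saddle point and the minima on both sides were optimised at B3LYP-D3(BJ)/def2-SVP, and every other level used here is a single point on those geometries.

How high is the barrier at the geometry's own level? Energies are given in electronic energy at B3LYP-D3(BJ)/def2-SVP in the gas phase, unless something else is named, and a barrier is counted from the reactant at its lowest located minimum. The exchange at C6 has to clear a barrier of 42.1 kcal/mol in electronic energy above the reactant at its lowest located minimum at B3LYP-D3(BJ)/def2-SVP in the gas phase.

How much energy separates the two sides of the step? For the whole rearrangement, the calculation finds a reaction energy in electronic energy between the separate, relaxed molecules of the two sides at B3LYP-D3(BJ)/def2-SVP in the gas phase that comes to -19.3 kcal/mol.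

What becomes of these two numbers when the dispersion term is left off and the basis set stays as it was? The single point for this question yields a barrier of 41.8 kcal/mol in electronic energy above the reactant at its lowest located minimum at B3LYP/def2-SVP//B3LYP-D3(BJ)/def2-SVP in the gas phase. For the two sides, it comes with a reaction energy in electronic energy between the separate, relaxed molecules of the two sides at B3LYP/def2-SVP//B3LYP-D3(BJ)/def2-SVP in the gas phase that comes to -19.5 kcal/mol. How large is the effect of the term itself? At B3LYP-D3(BJ)/def2-SVP, in electronic energy, the D3(BJ) dispersion term moves the barrier, counted from the reactant at its lowest located minimum, by 0.3 kcal/mol, which counts as about the same.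

What happens when the dispersion term stays and the basis set is exchanged? Here the step has a barrier of 38.9 kcal/mol in electronic energy above the reactant at its lowest located minimum at B3LYP-D3(BJ)/6-31G(d)//B3LYP-D3(BJ)/def2-SVP in the gas phase. The two sides are linked by a reaction energy in electronic energy between the separate, relaxed molecules of the two sides at B3LYP-D3(BJ)/6-31G(d)//B3LYP-D3(BJ)/def2-SVP in the gas phase that comes to -21.4 kcal/mol. How large is the shift against the geometry's own level? Set against B3LYP-D3(BJ)/def2-SVP, B3LYP-D3(BJ)/6-31G(d)//B3LYP-D3(BJ)/def2-SVP lowers the barrier, counted from the reactant at its lowest located minimum, by 3.1 kcal/mol, both in electronic energy in the gas phase.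

One level remains, with a different functional and a different basis set from those used for the geometry. What does that single point give for the step? The saddle point now stands at a barrier of 37.4 kcal/mol in electronic energy above the reactant at its lowest located minimum at M06-2X/6-311+G(d,p)//B3LYP-D3(BJ)/def2-SVP in the gas phase. Between the two sides, the calculation has a reaction energy in electronic energy between the separate, relaxed molecules of the two sides at M06-2X/6-311+G(d,p)//B3LYP-D3(BJ)/def2-SVP in the gas phase that comes to -19.7 kcal/mol. And the shift for this last barrier? Set against B3LYP-D3(BJ)/def2-SVP, M06-2X/6-311+G(d,p)//B3LYP-D3(BJ)/def2-SVP lowers the barrier, counted from the reactant at its lowest located minimum, by 4.7 kcal/mol, both in electronic energy in the gas phase.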